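`[Rh+2:6]<-1<-2<-3<-4(<-[cH]5[cH]1[cH-]4[cH]2[cH]53)(<-[n:5]1c2n(Cc3c(F)cccc3)nnc2c(NCC)nc1-c1[cH:4]cccc1)[O:3]C(=[O:1])C`

On both sides of the step the carbocyclic ring stays side-on on Rh6, N5 of the pyrimidine ring stays bonded to Rh6, and the fused triazole ring, its fluorobenzyl group and the ethylamino group stay untouched. The step is this: `[Rh+2:6]<-1<-2<-3<-4(<-[cH]5[cH]1[cH-]4[cH]2[cH]53)(<-[n:5]1c2n(Cc3c(F)cccc3)nnc2c(NCC)nc1-c1[cH:4]cccc1)[O:3]C(=[O:1])C>>[Rh+2:6]<-1<-2<-3<-45(<-[n:5]6c7n(Cc8ccccc8F)nnc7c(NCC)nc6-c6cccc[c:4]56)(<-[O:3]=C([OH:1])C)<-[cH]5[cH]4[cH]3[cH-]1[cH]25`. The step is a carbon-hydrogen cleavage at rhodium in which a bound carboxylate takes the hydrogen. An arrow in the drawing shows a ligand atom that lends electrons to the metal, and neighbouring carbons with arrows are held side-on as one unit. OrbMol v2 (a neural network potential) supplied structures and energies. At the start Rh6 holds cyclopentadienyl and acetate. The acetate holds the metal through O3, while O1, double-bonded to the acetate carbon, points away from Rh6. The phenyl ring on the carbon beside N5 carries C4 and its hydrogen H4. By the drawing, Rh6-C4 and H4-O1 form, and C4-H4 breaks. This is a single step of the cycle, from a complex taken as already formed.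

The drawing leaves three questions open. How near to Rh6 does C4 stand before H4 moves? How far has H4 travelled from C4 to O1 in the transition structure? Does O3 stay on the metal while its neighbour O1 takes H4?

It is not drawn, but at the start C4 is in contact with Rh6. At the transition state Rh6-C4 reads 2.20 Å; it is 2.51 Å in the reactant form and 2.02 Å in the product form. C4-H4 runs from 1.09 Å in the reactant form to 1.27 Å in the transition structure. At the transition state H4-O1 is 1.40 Å, in the product form 0.98 Å. Rh6-O3 passes from 2.04 Å in the reactant form to 2.07 Å at the saddle and to 2.15 Å in the product form. The angle C4-H4-O1 is 166° at the saddle point. The angle O3-Rh6-C4 measures 101° in the transition state. In the end structure a new ring contains Rh6, N5, C4 and the carbons joining them, and acetic acid sits on the metal through O3, now double-bonded to the acetyl carbon, with the former H4 on O1, whose bond to that carbon has dropped to a single bond. The angle N5-Rh6-C4 moves from 78° in the transition structure to 79° in the product form.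

The system bears a single positive charge in all, and no counterion was included. OrbMol v2 imitates ωB97M-V/def2-TZVPD; a small network taught at this level on similar steps corrected the electronic energies. Electronic energies include no zero-point energy, while a hydrogen moves in this step. The measure is gas-phase electronic energy, from the first minimum. This step has a barrier of 5.2 kcal/mol. The path was traced from one starting conformer. The barrier counts from the form with a free carboxylate arm, not from the chelate. The end lies 14.5 kcal/mol below the start. The product form faces 19.7 kcal/mol for the reverse step.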